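`CS[C:7](=[S:4])[O:8][C:9](C)(Cc1ccco1)[CH3:1]>>CS[C:7]([SH:4])=[O:8].C[C:9](Cc1ccco1)=[CH2:1]`

`CS[C:7](=[S:4])[O:8][C:9](C)(CC(F)(F)F)[CH3:1]>>CS[C:7]([SH:4])=[O:8].C[C:9](CC(F)(F)F)=[CH2:1]`

As drawn, from left to right, either reaction is a Chugaev elimination.

Same core in both reactions: a xanthate ester in which the thiocarbonyl carbon C7 is double-bonded to S4 and single-bonded to a methylthio sulfur and to O8, with O8 attached to the tertiary carbon C9. C9 carries two methyl groups, one of them C1 with its hydrogen H1, plus a methylene carbon. Now the reacting atoms: H1 moves from C1 to S4, so H1-S4 forms and H1-C1 breaks, and C9-O8 breaks as well. C1-C9 rises to a double bond, O8-C7 rises to a double bond, and C7-S4 drops to a single bond. The one change sits on the methylene carbon. The 2-furyl member has a 2-furyl group there, a five-membered ring with one oxygen, bonded through the ring carbon beside that oxygen; the trifluoromethyl member has a trifluoromethyl group. The methylene carbon is next to C9 and keeps all its bonds, so the changed group stands further off, one atom removed from C9. Products: both members give the same thiol-bearing carbonyl compound, with the former H1 on S4 and O8 double-bonded to C7. Each also gives an alkene with a methylene end at C1, and C9 there keeps its methyl group and the methylene carbon with the member's group.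

The numbers compared are electronic energies at B3LYP-D3(BJ)/def2-SVP; one set of geometries, from the gas phase, serves both media; two barriers that lie 1.0 kcal/mol or less apart count as too close to call; a barrier means, for both members, the height above the reactant at its lowest located minimum.

The 2-furyl member's barrier stands at 29.5 kcal/mol and the trifluoromethyl member's at 30.3 kcal/mol in the gas phase; at 0.8 kcal/mol apart the two are too close to call.

In a conductor-like polarizable continuum model of toluene, the 2-furyl member has a barrier of 27.2 kcal/mol and the trifluoromethyl member one of 28.7 kcal/mol; the gap is 1.5 kcal/mol, and the lower barrier is the 2-furyl member's.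

From the gas phase to the conductor-like model of toluene the 2-furyl member's barrier moves by -2.3 kcal/mol and the trifluoromethyl member's by -1.6 kcal/mol: the gap (the trifluoromethyl member's barrier less the 2-furyl member's) goes from +0.8 kcal/mol to +1.5 kcal/mol and so moves by 0.7 kcal/mol.

Across 119 counted pairs of 134 reactions in this class, the sizes of the moves have these medians: 0.8 kcal/mol for a barrier, 0.3 kcal/mol for a gap; for eight of ten gaps the move is 0.6 kcal/mol or less; taken over the 86 pairs whose gap is called in the gas phase: the same order in the conductor-like model of toluene in 80, the other order in none, too close to call in 6; this pair is one of those counted.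

If a further pair of this class is in question, take the gap in the gas phase as the estimate of the gap in the conductor-like model of toluene, usually to within 0.6 kcal/mol; against a gap's 0.3 kcal/mol, a barrier's own median move is 0.8 kcal/mol: twice as much or more; the 0.6 kcal/mol comes from the spread of the gaps' moves and says nothing of the error of the continuum model.

Worked on this pair: a move of 0.7 kcal/mol, beyond the allowance of 0.6 kcal/mol; too close to call in the gas phase, the pair's order is called in the conductor-like model of toluene: the 2-furyl member has the lower barrier.

How often such an estimate holds was counted on some computed cases of the class; for further cases it may hold less often.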